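On seeing `N#Cc1ccc(-[c:5]2[n:6][s:7][c:4](=O)[o:3]2)cc1>>N#Cc1ccc([C:5]#[N+:6][S-:7])cc1.O=[C:4]=[O:3]`, the forecaster thought of a ring coming apart. The step drawn here, read from left to right, is a loss of carbon dioxide from a 1,3,4-oxathiazol-2-one to a nitrile sulfide.

Read the left side atom by atom. The ring has five members: C5, N6, S7, C4 and O3. N6 sits between C5 and S7, and C4 is joined to S7 and O3. C4 carries a carbonyl oxygen, and C5 carries a benzene ring with a cyano group at the para position. On the right side, C4 and O3 have left as carbon dioxide, with a double bond drawn between them. C5, N6 and S7 stay on the benzene ring as a chain, with a triple bond drawn between C5 and N6, a positive charge drawn on N6 and a negative charge drawn on S7. Two bonds break, C5-O3 and S7-C4. No bond forms between atoms that were apart.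

The forecaster reasoned that two ring bonds must break here even with a good leaving fragment. It reasoned that the climb should resemble that of rings that would survive room temperature and decompose only on strong heating. It thought the para cyano group should shift that barrier only slightly.

The forecaster reasoned that the two breaking bonds should differ in strength. It thought S7-C4 should start long and weak. It thought C5-O3 should start short and partly conjugated with the ring nitrogen. The forecaster pictured a transition state with S7-C4 well stretched and C5-O3 only moderately elongated. Since the weaker bond should be substantially broken and the stronger should be only partly broken, the forecaster concluded that the transition state should sit centrally on the path.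

Now to the calculation. It locates a transition state with a single imaginary frequency of 426i cm-1. Of the stretching of the two breaking bonds in the imaginary mode, C5-O3 makes up 58%.

Start with the carbon-oxygen bond of the ring: the path opens with C5-O3 measuring 1.36 Å at the reactant end of the path and arrives at C5-O3 measuring 2.03 Å at the transition state. The forecast of 1.82 Å for C5-O3 was 0.21 Å too short.

The other breaking bond shows S7-C4 measuring 1.80 Å at the reactant end of the path and then S7-C4 measuring 2.23 Å at the transition state. The forecast of 2.35 Å for S7-C4 was 0.12 Å too long, which counts as a hit.

A length tells a chemist only part of the story. What bonding is left in those stretched links, and where do the charges go? The charges are IAO charges and the bond orders are of Wiberg's kind, in the IAO basis, at B3LYP-D3(BJ)/def2-SVP. Along the path the bonds change in one stage. The two breaking links show a C5-O3 bond order of 0.28 at the transition state and an S7-C4 bond order of 0.50. The two links that the drawing makes multiple show a C5-N6 bond order of 2.21 and a C4-O3 bond order of 1.55.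

Sulfur starts with 0.36 e on S7 at the reactant end of the path and then has 0.11 e on S7 at the transition state. The carbonyl carbon starts with 0.37 e on C4 at the reactant end of the path and then has 0.52 e on C4 at the transition state. The ring oxygen leaving with it has -0.30 e on O3 at the reactant end of the path and then -0.42 e on O3 at the transition state.

How far have the breaking bonds travelled at the top? C5-O3 has made 73% of its change in bond order, and S7-C4 has made 52% of its change in bond order. At the transition state, S7-C4 is less advanced than C5-O3. The forecaster's guess that S7-C4 would be the more broken of the two does not hold. The two breaking bonds have made 63% of their change in bond order on average at the transition state. On the position of the transition state along the path, the blind forecast that the transition state would be central does not hold: the transition state is late.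

That leaves the question of how high the top is. For the energies, energies are given in free energy (harmonic, 1 atm) at ωB97M-V/def2-TZVP//B3LYP-D3(BJ)/def2-SVP in the gas phase, unless something else is named, and a barrier is counted from the minimum at the reactant end of the path. The step as a whole carries a 12.5 kcal/mol reaction energy in free energy (harmonic, 1 atm) between the minima at the two ends of the path at ωB97M-V/def2-TZVP//B3LYP-D3(BJ)/def2-SVP in the gas phase. The ring has to clear a 40.0 kcal/mol barrier in free energy (harmonic, 1 atm) above the minimum at the reactant end of the path at ωB97M-V/def2-TZVP//B3LYP-D3(BJ)/def2-SVP in the gas phase. The blind forecast of 31.0 kcal/mol for the barrier in free energy (harmonic, 1 atm) above the minimum at the reactant end of the path at ωB97M-V/def2-TZVP//B3LYP-D3(BJ)/def2-SVP in the gas phase was 9.0 kcal/mol too low.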